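Read the left side of `CO[C:4](=[CH2:6])[O:5][CH2:1][C:3]#[C:8]c1ccoc1>>CO[C:4]([CH2:6][C:8](c1ccoc1)=[C:3]=[CH2:1])=[O:5]`: C4 carries a methoxy group and O5, and a double bond ties it to the methylene end C6. O5 is bonded to the methylene carbon C1, C1 is bonded to C3, and a triple bond joins C3 to C8. C8 bears a furan ring. On the right side, C4 belongs to a methyl ester group, C6 links that group to C8, and C8, C3 and C1 make up an allene.

As drawn, from left to right, this step is a propargyl Claisen-type [3,3]-sigmatropic rearrangement to an allene.

Which bonds must change? C6-C8 is the new bond, and O5-C1 breaks. C4-O5 rises to a double bond, and C6-C4 drops to a single bond. C1-C3 rises to a double bond, and C3-C8 drops to a double bond.

What would the structures lead one to expect? One would expect a single passage over one transition state with no intermediate. The forecaster reasoned that the strong carbonyl formed at C4 should make the step exothermic, and it concluded that the transition state should lie midway between the two ends. The forecaster expected the methoxy group on C4 and the furan ring on C8 to act as donors. It reasoned that both groups would favour a loose transition state with O5-C1 breaking ahead of C6-C8 forming. It judged that the triple bond would push the barrier up and that the donors would pull it down again.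

Now to the path itself. What follows is electronic energy at B3LYP-D3(BJ)/def2-SVP in the gas phase, with each barrier counted from the minimum at the reactant end of the path, wherever nothing else is named. By bond order is meant the Wiberg bond order in the IAO basis, by charge the IAO charge.

Where do C6-C8 and O5-C1 stand near the reactant end of the stretch? At 4% of the stretch of the path in which the bonds change, the electronic energy at B3LYP-D3(BJ)/def2-SVP in the gas phase is 11.8 kcal/mol above the minimum at the reactant end of the path, with C6-C8 at 2.68 Å (bond order 0.05), O5-C1 at 1.48 Å (0.86).

Where does the transition state lie? The transition state comes at 37% of the stretch of the path in which the bonds change. The blind forecast that the transition state would be central does not hold: judged by how far the bond changes have come at the transition state, 33% on average (under 40% early, over 60% late), the transition state is early; the per cent of the stretch says where it lies on the way, which is another measure.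

How high is that transition state? The calculation gives a barrier that comes to 23.4 kcal/mol above the minimum at the reactant end of the path, in electronic energy at ωB97M-V/def2-TZVP//B3LYP-D3(BJ)/def2-SVP in the gas phase. The path's own profile has a barrier that comes to 18.7 kcal/mol above the minimum at the reactant end of the path, in electronic energy at B3LYP-D3(BJ)/def2-SVP in the gas phase. The blind forecast of 27.0 kcal/mol for the barrier in electronic energy above the minimum at the reactant end of the path at B3LYP-D3(BJ)/def2-SVP in the gas phase proved 8.3 kcal/mol too high.

Do O5-C1 and C6-C8 change one after the other? O5-C1 and C6-C8 are about equally far along at the transition state. O5-C1 has made half of its change by 46% of the stretch of the path in which the bonds change. C6-C8 has made half of its change by 50% of that stretch. As to the sequence, the blind forecast that O5-C1 would change before C6-C8 along the path stays open: the calculation does not settle it.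

How many stages does the path have? The forecast that the path would run in one stage holds: the path has a single stage.

Near the close of the stretch, the bonds to read are again C6-C8 and O5-C1. At 97% of the stretch of the path in which the bonds change, the electronic energy at B3LYP-D3(BJ)/def2-SVP in the gas phase is 20.2 kcal/mol below the minimum at the reactant end of the path, with C6-C8 at 1.61 Å (bond order 0.91), O5-C1 at 2.31 Å (0.05).

At 97% of that stretch the path is not yet at its end: the energy there lies 21.4 kcal/mol above the minimum at the product end of the path. The full step has a reaction energy of -41.6 kcal/mol between the minima at the two ends of the path, in electronic energy at B3LYP-D3(BJ)/def2-SVP in the gas phase.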